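Which bonds are at stake in `c1cccc(c1)Cc1[c:4](cc([nH]c1=O)CC(C)C)[O-:2].[CH3:8][Br:3]>>[c:4]1(cc([nH]c(=O)c1Cc1ccccc1)CC(C)C)[O:2][CH3:8].[Br-:3]`? O2-C8 forms and C8-Br3 breaks. The drawing shows a displacement of halide from an alkyl halide by an aryloxide.

What can the drawing alone tell us? In the reactants, O2 carries the formal negative charge and is bonded to C4, a member of the six-membered ring of the substrate, and C8 is the methyl carbon of the bromomethane, bonded to Br3. In the products, C8 is bonded to O2 and Br3 stands alone as bromide.

The drawing leaves open how high the barrier is. A careful reader also has to ask whether that is one number or several: which kind of energy is meant, and from which zero is it counted?

Any energy needs its terms stated: values are gas-phase electronic energy, measured from the separate molecules, if nothing else is said. A neural network potential named OrbMol v2 provided both energies and geometries.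

On those terms this step has a barrier of 3.9 kcal/mol above the isolated molecules, in electronic energy. One initial conformer lies behind the barrier.

Is bare electronic energy the quantity to quote? A sceptic asks what vibrations and the standard state do to it. Treating low modes after Grimme means giving each vibration an entropy between that of a harmonic oscillator and that of a free rotor, closer to the rotor the softer the vibration, while zero-point energy and enthalpy stay harmonic. In free energy (298 K, 1 atm, low modes after Grimme), the barrier from the separated molecules lies 12.1 kcal/mol above its value in electronic energy. That leaves the step with a barrier of 16.0 kcal/mol above the separate molecules, in free energy.

One question remains: what happens to the number when the zero changes? The two partners can be counted apart from each other, or bound to each other. The electronic barrier is 12.5 kcal/mol higher from the complex of the two partners than from the separated molecules. Quoted that way, the same saddle point carries a barrier of 16.4 kcal/mol above the partners' complex, in electronic energy. Beside it stands a barrier of 16.8 kcal/mol above the complex of both partners, in free energy. The potential approximates ωB97M-V/def2-TZVPD.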